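On seeing `C[C:2]1=[C:6](C)[C:8](N)=[N:4]C1` drawn beside `C[C:6]1=[C:8](N)[N:4]2C[C@@:2]12C`, the forecaster thought of cost. The forecaster reasoned that joining two atoms of a five-membered ring across that ring would leave two small fused rings. It reasoned that such a skeleton would be expensive to build. The forecaster argued that the reactant would also give up the conjugation of its two double bonds and the donation of the amino group into C8-N4. In the forecaster's view the amino group on C8 would help the product only slightly. The forecaster concluded that the reaction should be strongly endothermic and that the barrier should be high. It inferred that the transition state should resemble the product and be late. The forecaster expected the C2-N4 distance there to be short already, not much above a normal single bond.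

What can be read from the drawings alone? In `C[C:6]1=[C:2](C)C[N:4]=[C:8]1N` the ring holds five atoms, and C2 and N4 are both attached to the ring methylene carbon. In `C[C:6]1=[C:8](N)[N:4]2C[C@:2]21C` the new bond C2-N4 forms, so a three-membered ring and a four-membered ring share that bond. C6-C2 drops to a single bond, C8-C6 rises to a double bond, and C8-N4 drops to a single bond. The drawings say nothing on how high the saddle point lies or on what it looks like.

What has to be known at the outset is the convention, and here energies are given in electronic energy at ωB97M-V/def2-TZVP//B3LYP-D3(BJ)/def2-SVP in the gas phase, unless something else is named, and a barrier is counted from the minimum at the reactant end of the path. How high is the climb? The optimised path shows a 77.6 kcal/mol barrier in electronic energy above the minimum at the reactant end of the path at ωB97M-V/def2-TZVP//B3LYP-D3(BJ)/def2-SVP in the gas phase. Against that number, the blind forecast of 58.0 kcal/mol for the barrier in electronic energy above the minimum at the reactant end of the path at ωB97M-V/def2-TZVP//B3LYP-D3(BJ)/def2-SVP in the gas phase lies 19.6 kcal/mol under the calculated value. Where does the path end? The product side comes with a reaction energy of 57.0 kcal/mol in electronic energy between the minima at the two ends of the path at ωB97M-V/def2-TZVP//B3LYP-D3(BJ)/def2-SVP in the gas phase. As for the course between the two ends, the path has a single stage.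

Next comes the geometry of the closing bond. How close have the two atoms come at the saddle point? The calculation finds C2-N4 at 1.95 Å at the transition state, and the closed bond has C2-N4 at 1.51 Å at the product end of the path. The blind forecast of 1.80 Å for C2-N4 at the transition state is 0.15 Å shorter than the calculated value and counts as a hit.

A distance alone does not tell how much bonding there is, and a further convention is needed: charges are IAO charges and bond orders are Wiberg bond orders in the IAO basis, at B3LYP-D3(BJ)/def2-SVP. The saddle point carries a bond order of 0.48 for C2-N4 at the transition state, alongside a bond order of 1.07 for C6-C2. The other two bonds of the conjugated array show a bond order of 1.40 for C8-C6 and a bond order of 1.12 for C8-N4. Do the two joining atoms change their charge on the way? The carbon starts as C2 with a charge of 0.01 e at the reactant end of the path and is found as C2 with a charge of 0.22 e at the transition state. The nitrogen starts as N4 with a charge of -0.40 e at the reactant end of the path and is found as N4 with a charge of -0.48 e at the transition state.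

How far along is the new bond, counted against its own end point? By the bond orders, C2-N4 has covered 47% of the way to its product bond order. On the place of the saddle point along the path, the blind forecast that the transition state would be late does not hold: the transition state is central.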